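Bonds to make and break in `C[C:7](C#N)=[CH2:5].FC(F)(F)[C:3](=[O:1])[O:9][OH:2]>>C[C@@:7]1(C#N)[CH2:5][O:2]1.FC(F)(F)[C:3]([OH:1])=[O:9]`: C5-O2, C7-O2 and H2-O1 form, O2-H2 and O2-O9 break. Three bonds form and two break, and three others change order.

Start with the carbon partner. C5 is a methylene end, C7 carries a methyl group and a cyano group, and a double bond joins the two. The other partner holds a peroxy chain: C3 bears the trifluoromethyl group and the carbonyl oxygen O1, and from C3 the chain runs to O9, then O2, then H2.

O2 is the atom that changes hands. Both carbons of the double bond end up on this one oxygen, so C5, C7 and O2 close a three-membered ring, an epoxide. C5-C7 drops to a single bond. C7 now holds four different groups: methyl, cyano, C5 and O2, and the product is drawn with one configuration at that carbon.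

The hydrogen goes another way. H2 ends up on O1, the carbonyl oxygen of its own partner. C3-O1 drops to a single bond and O9-C3 rises to a double bond, so O1 and O9 trade roles around C3. What remains of that partner is a carboxylic acid with the trifluoromethyl group on C3.

All of this belongs to one step, with one saddle point between the complex of the partners and the products. How high is that saddle point?

No structure was relaxed in a solvent: each number there rests on single points at the gas-phase geometries and is set against the gas phase; energies are electronic, at B3LYP-D3(BJ)/def2-SVP, the barrier counted from the complex of the two partners; 0.5 kcal/mol or less counts as about the same.

For this step the calculation finds a barrier of 19.3 kcal/mol in the gas phase.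

As drawn, O2 has O9 and H2 as neighbours on the left of the arrow and C5 and C7 on the right.

The conductor-like model lowers the barrier by 4.2 kcal/mol in acetonitrile and lowers it by 2.2 kcal/mol in toluene.

The cyano group and the methyl group stay on C7 from start to end.

SMD lowers the barrier by 4.3 kcal/mol in acetonitrile and lowers it by 2.0 kcal/mol in toluene.

The trifluoromethyl group stays on C3 on both sides of the arrow.

The conductor-like model and SMD lie within 0.5 kcal/mol of each other in the barrier, for each solvent.

By charge is meant the IAO charge.

The named atoms are C5 and C7 of the double bond, O2 and H2 at the end of the peroxy chain, and O9, C3 and O1 of the acid part, and at them C5-O2, C7-O2 and H2-O1 form, O2-H2 and O2-O9 break, C5-C7 and C3-O1 drop to single bonds, and O9-C3 rises to a double bond.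

The named atoms bear 0.19 e more charge, whatever its sign, at the transition state than at the reactant end of the path.

In every 100 steps computed alike whose named atoms bear over 0.10 e more charge, signs aside, at the transition state, acetonitrile in the conductor-like model lowers the barrier in 62, raises it in 17 and leaves it about the same in 21: this step belongs to the 62 with the lower barrier; in SMD acetonitrile lowers this step's barrier.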